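`Oc1ccc2c(c1)OC[C@@H]1[C@@]2(C)Oc2c1[c:8]c(c(c2)OC)OC[CH:1]=[CH2:7]`

The bonds at issue are C1-C8 and C7-C1, in the step `Oc1ccc2c(c1)OC[C@@H]1[C@@]2(C)Oc2c1[c:8]c(c(c2)OC)OC[CH:1]=[CH2:7]>>[C@@]12(C)[C@H](c3[c:8]4[C@@H:1](COc4c(cc3O2)OC)[CH2:7])COc2c1ccc(O)c2`. C1-C8 forms. No bond breaks as drawn, and C7-C1 falls to a single bond. The step is an attack of an aryl radical on an allyl group that closes a five-membered ring.

Consider the neighbours of the reacting atoms. C8 is a carbon of the aromatic ring that carries the methoxy group; it bears no hydrogen and is drawn with the unpaired electron. On one side stands the ring carbon carrying the allyl ether oxygen, and on the other the ring carbon bonded to a saturated carbon of the fused ring system. C1 is the inner alkene carbon, bonded to the methylene on the ether oxygen, and C7 is the terminal methylene. The tether from C8 to C1 thus runs through one ring carbon, the ether oxygen and that methylene. In the product the unpaired electron is drawn on C7, and C1 is a stereocentre.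

How far apart are C1 and C8 at the transition state, and what length does C7-C1 have there? The alkene bond enters with C7-C1 at 1.32 Å at the path's reactant end. The computed geometry then has C1-C8 measuring 2.35 Å at the transition state and a C7-C1 distance of 1.34 Å at the transition state. The closed ring has C1-C8 measuring 1.52 Å at the end of the path and a C7-C1 distance of 1.48 Å at the product end of the path.

Geometries and energies rest on the neural network potential OrbMol v2. For the energies, barriers count from the starting minimum, in gas-phase free energy (1 atm, 298 K, Grimme's treatment of low modes). How high is the climb? The calculation shows a barrier of 2.6 kcal/mol. Where does the step finish? It comes out with a reaction energy that comes to -33.8 kcal/mol between the path's two minima. The path started from one starting conformer. The potential was trained to match ωB97M-V in def2-TZVPD.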